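`C[N+:4](=[CH2:7])[CH2-:8].C[C:3](C)=[CH:5]OC(F)(F)F`

Two bonds have to be made, C7-C3 and C8-C5, each joining carbon to carbon. None has to be broken outright: C7-N4 drops to a single bond, and C3-C5 drops to a single bond as well. The reaction as drawn is `C[N+:4](=[CH2:7])[CH2-:8].C[C:3](C)=[CH:5]OC(F)(F)F>>C[N:4]1[CH2:7][C:3](C)(C)[C@@H:5](OC(F)(F)F)[CH2:8]1`. As drawn, from left to right, this step is a 1,3-dipolar cycloaddition of an azomethine ylide to an alkene.

Take the structures one at a time. In `[CH2:7]=[N+:4]([CH2-:8])C` the atom N4 carries a methyl group and the positive formal charge; it is double-bonded to the methylene end C7 and single-bonded to the other methylene end C8, which bears the negative formal charge. In `C[C:3](C)=[CH:5]OC(F)(F)F` the double bond runs between C3, which carries two methyl groups, and C5, which carries a hydrogen and the trifluoromethoxy group through its oxygen. The labels pair C7 with the dimethyl carbon C3, and C8 with the oxygen-bearing carbon C5. The ring that closes holds N4, C7, C3, C5 and C8, five atoms, and it stands in the product `C[N:4]1[CH2:8][C@H:5](OC(F)(F)F)[C:3](C)(C)[CH2:7]1`, with the methyl group still on N4 and the trifluoromethoxy group still on C5.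

The transition state of this step is exo, with the trifluoromethoxy group as the reference group on the alkene, and its reacting atoms form a ring of five atoms. From here on, energies and bond orders enter. Unless the sentence names something else, read every energy as electronic energy at B3LYP-D3(BJ)/def2-SVP in the gas phase and every barrier as measured from the complex of the two partners. By bond order is meant the Wiberg bond order in the IAO basis, by charge the IAO charge.

Where does the transition state lie? The transition state comes at 36% of the stretch of the path in which the bonds change. The atoms to look at are C7, C3, C8 and C5: the point at 36% of the stretch of the path in which the bonds change has an electronic energy at B3LYP-D3(BJ)/def2-SVP in the gas phase of 5.0 kcal/mol above the complex of the two partners, with 2.44 Å for C7-C3 (bond order 0.25), 2.49 Å for C8-C5 (0.24).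

How high is the barrier? The calculation gives a barrier of 5.0 kcal/mol above the complex of the two partners, in electronic energy at B3LYP-D3(BJ)/def2-SVP in the gas phase, and beside it stands a barrier of 6.7 kcal/mol above the complex of the two partners, in electronic energy at ωB97M-V/def2-TZVP//B3LYP-D3(BJ)/def2-SVP in the gas phase.

How far have the two forming bonds come at the transition state? At the transition state the two forming bonds stand, on average, at 24% of their change in bond order; under 40% counts as early and over 60% as late, so it is early; the per cent of the stretch measures something else, the place on the way.

The path runs in one stage. Then the bonds to read once more are C7-C3 and C8-C5: the point at 97% of the stretch of the path in which the bonds change has an electronic energy at B3LYP-D3(BJ)/def2-SVP in the gas phase of 42.8 kcal/mol below the complex of the two partners, with 1.69 Å for C7-C3 (bond order 0.91), 1.75 Å for C8-C5 (0.90). From the point at 97% of that stretch the energy has 15.2 kcal/mol yet to fall to the minimum at the product end of the path. The step has a reaction energy that comes to -58.0 kcal/mol between the minima at the two ends of the path, in electronic energy at B3LYP-D3(BJ)/def2-SVP in the gas phase.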